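At the reactant end of the path stand two separate molecules, and the step as drawn is `CC(=O)/[CH:2]=[N+:6](/C)[O-:4].CCO[C:1](C)=[CH2:5]>>CCO[C@@:1]1(C)[C@@H:2](C(C)=O)[N:6](C)[O:4][CH2:5]1`. As drawn, from left to right, this step is a 1,3-dipolar cycloaddition of a nitrone to an alkene.

In the nitrone, C2 carries an acetyl group and a hydrogen and is double-bonded to N6. N6 bears a methyl group and is drawn with a plus sign, and a single bond joins it to O4, which is drawn with a minus sign. In the alkene, C1 carries a methyl group and an ethoxy group and is double-bonded to C5, a methylene end. The two molecules share no bond at this end of the path.

Read across the arrow, the drawing asks for two new bonds: C2-C1 forms and O4-C5 forms. C2-N6 drops to a single bond, and C1-C5 drops to a single bond. C1, C2, N6, O4 and C5 then make up a five-membered ring in `CCO[C@:1]1(C)[CH2:5][O:4][N:6](C)[C@@H:2]1C(C)=O`, and C1 and C2 are both stereocentres there. The transition state of this path is endo, with the carbonyl of the acetyl group s-trans to the reacting C2-N6 double bond. Endo and exo go by the alkene's methyl group here, and not by its ether group.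

Numbers come in now, and two conventions go with them. Unless something else is named, an energy here is an electronic energy at B3LYP-D3(BJ)/def2-SVP in the gas phase and a barrier is counted from the complex of the two partners. The charges are IAO charges and the bond orders are of Wiberg's kind, in the IAO basis. The atoms to watch are the pairs that have to meet, C2 with C1 and O4 with C5. How far apart are they at the opening of the stretch in which the bonds change, and what energy stands there? At 1% of the stretch of the path in which the bonds change, the electronic energy at B3LYP-D3(BJ)/def2-SVP in the gas phase is 9.1 kcal/mol above the complex of the two partners, with C2-C1 at 2.78 Å (bond order 0.04), O4-C5 at 2.45 Å (0.06).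

The next thing to place on the path is the saddle point between its two ends. Where does the transition state lie? The transition state is reached at 48% of the stretch of the path in which the bonds change. Judged by how far the bond changes have come at the transition state, 42% on average (under 40% early, over 60% late), the transition state is central; the per cent of the stretch says where it lies on the way, which is another measure. Along the path the bonds change in one stage.

The height of that saddle point comes next. How high is the barrier to joining C2 to C1 and O4 to C5? The calculation gives a barrier that comes to 22.7 kcal/mol in electronic energy above the complex of the two partners at B3LYP-D3(BJ)/def2-SVP in the gas phase. Beside it stands a barrier that comes to 26.4 kcal/mol in electronic energy above the complex of the two partners at ωB97M-V/def2-TZVP//B3LYP-D3(BJ)/def2-SVP in the gas phase.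

Back on the path, the atoms to look at are again C2, C1, O4 and C5. What lengths and bond orders do C2-C1 and O4-C5 have at the next point along the path? At 49% of the stretch of the path in which the bonds change, the electronic energy at B3LYP-D3(BJ)/def2-SVP in the gas phase is 22.8 kcal/mol above the complex of the two partners, with C2-C1 at 2.27 Å (bond order 0.36), O4-C5 at 1.95 Å (0.47). The point at 49% of that stretch is not the path's end: its energy stands 35.9 kcal/mol above the minimum at the product end of the path. For the whole step there stands a reaction energy of -13.1 kcal/mol in electronic energy between the minima at the two ends of the path at B3LYP-D3(BJ)/def2-SVP in the gas phase.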